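The question: how high is the barrier of the step `COC(=O)C[N:3]=[N+:5]=[N-:8].C[C:6](C=O)=[CH2:7]>>COC(=O)C[N:3]1[N:5]=[N:8][CH2:7][C@:6]1(C)C=O`, and what does its transition state look like?

The forecaster saw the structures, the bonds that change, the level, the medium and the question; it saw no number of the calculation. As drawn, from left to right, this step is a 1,3-dipolar cycloaddition of an azide to an alkene. Partner A is `COC(=O)C[N:3]=[N+:5]=[N-:8]`, which bears N3, N5 and N8, and partner B is `[CH2:7]=[C:6](C)C=O`, which bears C6 and C7. In partner A, N3 carries the methylene group that links it to the ester, and N8 is the free end of the azide. In partner B, C7 is the methylene end of the double bond, and C6 bears a methyl group and the formyl group. As drawn, the bonds N3-C6 and N8-C7 form, C6-C7 and N3-N5 drop to single bonds, and a five-membered ring closes.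

The forecaster reasoned that conjugation with the formyl group left the double bond poor in electrons. It mistakenly expected the filled orbital of the azide to have its largest lobe on N8, whereas in an azide that lobe lies on the substituted nitrogen, here N3. It expected the empty orbital of the alkene to have its largest lobe on C7. The forecaster concluded that N8-C7 should be clearly short at the transition state. The forecaster reasoned that N3-C6 should stay long because C6 was becoming quaternary and, on that picture of the orbitals, overlap at that end would be weaker. It expected the need to bend the linear azide to cost free energy on the way up from the complex of the two partners. The forecaster argued that the methyl group on the attacked carbon should add to that cost. The forecaster judged that the transition state should be central, with one forming bond advanced and the other still open.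

Now the calculation. The path has a single stage. Start at the terminal nitrogen of the azide. The saddle point has N8-C7 measuring 2.03 Å at the transition state. The forecast of 2.08 Å for N8-C7 proved 0.05 Å too long, which counts as a hit. At the other end of the azide, the optimised structure has N3-C6 measuring 2.18 Å. The forecast of 2.40 Å for N3-C6 proved 0.22 Å too long. Set side by side, N8-C7 at the transition state, 2.03 Å, is shorter than N3-C6, 2.18 Å. In the closed ring stand N3-C6 measuring 1.48 Å at the product end of the path and N8-C7 measuring 1.48 Å.

Now the look of the transition state. Charges are IAO charges and bond orders are Wiberg bond orders in the IAO basis, at B3LYP-D3(BJ)/def2-SVP. The saddle point carries N3-C6 with a bond order of 0.29 at the transition state and N8-C7 with a bond order of 0.44. Among the bonds of the two partners, it carries N3-N5 with a bond order of 1.42, C6-C7 with a bond order of 1.43 and N5-N8 with a bond order of 2.07. N3-C6 stands at 30% of its change in bond order, and N8-C7 stands at 44% of its change in bond order. On average the two forming bonds stand at 37% of their change in bond order, alongside a synchronicity of 0.81 at the transition state. The blind forecast that the transition state would be central does not hold: this is an early transition state.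

What remains is the energy. The setting, unless another is named: free energy (harmonic, 1 M), ωB97M-V/def2-TZVP//B3LYP-D3(BJ)/def2-SVP, the gas phase, with a barrier measured from the complex of the two partners. Over the whole step, the calculation arrives at a reaction energy of -16.4 kcal/mol in free energy (harmonic, 1 M) between the minima at the two ends of the path at ωB97M-V/def2-TZVP//B3LYP-D3(BJ)/def2-SVP in the gas phase. The last matter is the height of the barrier. With the saddle point and the minima on both sides kept as optimised at B3LYP-D3(BJ)/def2-SVP, the barrier in free energy (harmonic, 1 M) above the complex of the two partners in the gas phase comes to 22.1 kcal/mol at B3LYP-D3(BJ)/def2-SVP, 20.6 kcal/mol at B3LYP-D3(BJ)/6-31G(d), 25.4 kcal/mol at ωB97X-D/6-311+G(d,p), 25.0 kcal/mol at ωB97X-D/def2-SVP and 26.0 kcal/mol at ωB97M-V/def2-TZVP. The blind forecast of 27.0 kcal/mol for the barrier in free energy (harmonic, 1 M) above the complex of the two partners at ωB97M-V/def2-TZVP//B3LYP-D3(BJ)/def2-SVP in the gas phase proved 1.0 kcal/mol too high, which counts as a hit.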